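B: How high is the barrier for this step: `OC[C@H]1O[C@H]([C@@H]([C@@H:2](O[C@H]2[C@H](O)[C@H](O)[C@H]([C@H](C)O2)O)[C@@H]1O)O)OCCc1cc(O)c(cc1)O.c12C([N:5](C(c1cccc2)=O)[O:6])=O>>O(CCc1cc(O)c(cc1)O)[C@H]1[C@H](O)[C:2]([C@@H]([C@@H](CO)O1)O)O[C@@H]1O[C@@H](C)[C@@H]([C@@H](O)[C@H]1O)O.O=C1[N:5](C(=O)c2c1cccc2)[OH:6]`?
A: Read the structures. In the substrate H2 is on C2, a ring carbon that also bears the oxygen bridging to the methyl-bearing ring. Both ring neighbours of C2 carry a hydroxyl group.
B: And the phthalimide oxyl?
A: O6 is bonded to N5, and N5 is bonded to two carbonyl carbons. C2-H2 breaks and H2-O6 forms. In the products C2 keeps its three other bonds, and O6 carries the former H2. In kind, the step is a hydrogen atom transfer to the phthalimide N-oxyl radical.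
B: Then what is open? Is H2 closer to C2 or to O6 at the saddle point, and does N5-O6 change at all between the two sides?
A: Take the reference lengths for the bonds to H2, which are C2-H2 at 1.10 Å at the start of the path and H2-O6 at 0.98 Å in the path's last minimum.
B: And at the transition state?
A: The computed structure has lengths of 1.22 Å for H2-O6 and 1.33 Å for C2-H2 at the transition state.
B: What about N5-O6?
A: For that bond the computed values are N5-O6 at 1.25 Å in the path's first minimum, N5-O6 at 1.33 Å in the transition state and N5-O6 at 1.36 Å at the product end.
B: Now the height. What is the barrier?
A: For the energies, gas-phase electronic energy is meant, counted from the complex of the two partners. Geometries and energies stem from a neural network potential named OrbMol v2. The potential was built to copy ωB97M-V with def2-TZVPD. A small network taught on similar steps at the potential's target DFT level corrected the electronic energies. This step has an activation barrier of 21.6 kcal/mol. Just one starting conformer and arrangement of the partners was followed.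
B: And where does the step finish?
A: The calculation puts it at an energy change of 13.4 kcal/mol from start to end of the path, the products lying together as one complex. The electronic energies hold no zero-point energy, and a hydrogen moves in this step. The drawing leaves out a hydrogen bond from a hydroxyl hydrogen that stays on its atom to a carbonyl oxygen (two bonds from N5), present at the start and at the end.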